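The bonds to be made and broken stand in the labels of `N[O:2][CH3:4].C/[CH:6]=[CH:9]\N>>C[CH:6]([C@@H:9](N)[O:2]N)[CH3:4]`. This step is classed by the bonds that change in it: a carbon-carbon bond forms, a carbon-oxygen bond forms, a carbon-oxygen bond breaks and a carbon-carbon double bond becomes a single bond; the other members are steps that start from two molecules, taken from a public data set and computed anew, that share this pattern. The class takes in which changing bonds share an atom and leaves out all else in a structure; in size the members go up to 10 non-hydrogen atoms.

C4-C6 and O2-C9 have to be made, C4-O2 has to be broken, and C9-C6 drops to a single bond. One molecule, `N[O:2][CH3:4]`, is methoxyamine: O2 joins the methyl carbon C4 to an amino nitrogen, and C4 bears three hydrogens and no other group. The other, `C/[CH:6]=[CH:9]\N`, is a propene with an amino group at one end of its double bond: C9 bears that amino group and a hydrogen, C6 bears a methyl group and a hydrogen, and the two groups are drawn cis. Neither molecule carries a formal charge. The two fragments of the broken bond go to the two ends of the double bond, C4 to C6 and O2 to C9. At the saddle point the reacting atoms form a ring of four atoms. In the product, `C[CH:6]([C@@H:9](N)[O:2]N)[CH3:4]`, C6 now bears two methyl groups and a hydrogen besides C9, while C9 is a new stereocentre bearing a hydrogen, its amino group, C6 and O2.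

Counted from the separated molecules: electronic energies, gas phase, geometries from B3LYP-D3(BJ)/def2-SVP throughout. -6.0 kcal/mol: by so much this step's barrier moves from B3LYP/def2-SVP, 71.4 kcal/mol, to B3LYP-D3(BJ)/def2-SVP, 65.4 kcal/mol. For that change the class's median is -6.4 kcal/mol over 179 steps computed alike; eight of ten lie between -8.1 kcal/mol and -5.2 kcal/mol; this step lies inside that span. What carries over to a next step computed alike is the barrier at B3LYP/def2-SVP plus the class's median, with an allowance of 1.7 kcal/mol, as an estimate of the barrier at B3LYP-D3(BJ)/def2-SVP: eight of ten or more of the counted steps lay inside. Taken as it is, this step's barrier at B3LYP/def2-SVP misses the one at B3LYP-D3(BJ)/def2-SVP by 6.0 kcal/mol; adding the median gives 65.0 kcal/mol and leaves 0.4 kcal/mol: within the allowance. This step belongs to the 179 steps counted.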